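Student: How does the ring close when `C=C(Cl)C=O` meets `C=COCC`, and how high is the climb?

Start with what the drawings tell you. In `Cl[C:3](=[CH2:8])[CH:4]=[O:6]`, a chlorine sits on C3. C3 carries a double bond to the methylene end C8 and a single bond to the aldehyde carbon C4, whose oxygen is O6. In `CCO[CH:2]=[CH2:9]`, the ethoxy group sits on C2, and C2 is doubly bonded to the methylene end C9. The product `CCO[C@H:2]1[O:6][CH:4]=[C:3](Cl)[CH2:8][CH2:9]1` is a ring of six atoms, one of them oxygen. To get there, C8-C9 forms and O6-C2 forms. Inside the chloro aldehyde, C3-C4 rises to a double bond, whereas C8-C3 drops to a single bond. C4-O6 drops to a single bond as well, and so does C9-C2 in the enol ether. At the transition state the reacting atoms form a ring of six atoms, in the endo arrangement.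

What would one say from the structures alone? The forecaster reasoned that the ethoxy group pushes electron density onto C9 and that the chloro aldehyde is the electron-poor partner. It reasoned that C9 and C8 make the best pairing, so the carbon-carbon bond should change before the carbon-oxygen bond. The forecaster thought that O6 is a weak nucleophile and that the ethoxy group could support positive character on C2, so the second bond would close afterwards on the same descent. The forecaster expected a single transition state and no pause on the way to the ring. The forecaster judged the transition state to be central, arguing that the heat released by the reaction would be offset by a carbon-carbon bond already developed there. For the height, the forecaster expected the moderate barrier of a well-paired cycloaddition.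

Now walk along the path. Two conventions are needed: charges are IAO charges and bond orders are Wiberg bond orders in the IAO basis, and what follows is electronic energy at B3LYP-D3(BJ)/def2-SVP in the gas phase wherever nothing else is named, with each barrier counted from the complex of the two partners.

Look at the two new bonds at the top of the climb: 33% into the stretch of the path in which the bonds change, the electronic energy at B3LYP-D3(BJ)/def2-SVP in the gas phase stands at 13.0 kcal/mol above the complex of the two partners; C8-C9 is 1.93 Å long (bond order 0.53), O6-C2 is 2.61 Å long (0.13). Concerning the location of that summit, the blind forecast that the transition state would be central does not hold: judged by how far the bond changes have come, the transition state is early. The climb itself comes out as a barrier in electronic energy above the complex of the two partners at B3LYP-D3(BJ)/def2-SVP in the gas phase that comes to 13.0 kcal/mol. On the same geometries, a second functional yields a barrier in electronic energy above the complex of the two partners at ωB97M-V/def2-TZVP//B3LYP-D3(BJ)/def2-SVP in the gas phase that comes to 18.4 kcal/mol. As to the height, the blind forecast of 16.0 kcal/mol for the barrier in electronic energy above the complex of the two partners at B3LYP-D3(BJ)/def2-SVP in the gas phase came out 3.0 kcal/mol too high.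

Next, watch O6 and C2 near the product end of the stretch: 98% into the stretch of the path in which the bonds change, the electronic energy at B3LYP-D3(BJ)/def2-SVP in the gas phase stands at 12.3 kcal/mol below the complex of the two partners; C8-C9 is 1.54 Å long (bond order 0.98), O6-C2 is 1.61 Å long (0.78).

Do the two bonds change one after the other? The blind forecast that C8-C9 would change before O6-C2 along the path holds: along the path C8-C9 changes before O6-C2. And for the number of stages, the forecast that the path would run in one stage holds: along the path the bonds change in one stage.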